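The groups on the reacting atoms can be read off the reaction as drawn: `C/[CH:4]=[CH:5]/[CH:7]=[CH:2]/Cl.N#C[C:6]#[CH:9]>>C[C@@H:4]1[CH:5]=[CH:7][C@H:2](Cl)[CH:9]=[C:6]1C#N`. The step drawn here, read from left to right, is a Diels-Alder reaction with an alkyne as the dienophile.

The diene `C/[CH:4]=[CH:5]/[CH:7]=[CH:2]/Cl` has a double bond between C4 and C5 and another between C7 and C2, with a single bond joining C5 to C7, and both double bonds are drawn trans. At one terminus, C4 bears a methyl group and one hydrogen. At the other terminus, C2 bears a chlorine atom and one hydrogen. The inner atoms C5 and C7 each bear one hydrogen and no other group. The dienophile `N#C[C:6]#[CH:9]` has a triple bond between C6 and C9. A cyano group sits directly on C6, and C9 bears one hydrogen.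

The labels pair C4 with C6 and C2 with C9, so the methyl-bearing terminus of the diene meets the cyano-bearing carbon of the alkyne, and the chlorine-bearing terminus meets the carbon that bears hydrogen. Two bonds form, C4-C6 and C2-C9. C4-C5 drops to a single bond, and C7-C2 drops to a single bond. C5-C7 rises to a double bond. C6-C9 drops from a triple bond to a double bond.

What is new in `C[C@@H:4]1[CH:5]=[CH:7][C@H:2](Cl)[CH:9]=[C:6]1C#N` is a six-membered carbon ring with two ring double bonds. C4 now bears its methyl group and C2 its chlorine atom as drawn stereocentres, while the cyano group stands on the ring double bond at C6.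

Gas phase, electronic energies, barriers from the separated molecules; the geometries come from B3LYP-D3(BJ)/def2-SVP. From M06-2X/def2-TZVP to ωB97M-V/def2-TZVP this step's barrier goes from 18.2 kcal/mol to 18.7 kcal/mol: by +0.5 kcal/mol. Its class, 78 steps computed alike, has a median of +0.1 kcal/mol for that change, with eight of ten from -0.5 kcal/mol to +0.7 kcal/mol: this step lies inside that span. Between M06-2X/def2-TZVP and ωB97M-V/def2-TZVP the class's median move is small, +0.1 kcal/mol: on a next step of this class computed alike it is the allowance that counts: 0.6 kcal/mol around the barrier at M06-2X/def2-TZVP with the median added, as in eight of ten or more of these steps. For this step too the sum came within the allowance: 18.3 kcal/mol, 0.4 kcal/mol from its barrier at ωB97M-V/def2-TZVP; taken as it is, the barrier at M06-2X/def2-TZVP misses that at ωB97M-V/def2-TZVP by 0.5 kcal/mol; this step is itself among the 78 steps counted.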